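`Clc1ccc([N:2]=[N+:1]=[N-:6])cc1.[CH2:8]=[CH2:7]`

The substituted end of the azide, N2, carries a phenyl ring with chlorine para to it, the terminal N6 carries no substituent, and the central N1 links the two. C7 and C8 are the two methylene ends of ethylene, with no group on either. Drawn with labels, the step runs `Clc1ccc([N:2]=[N+:1]=[N-:6])cc1.[CH2:8]=[CH2:7]>>Clc1ccc([N:2]2[N:1]=[N:6][CH2:7][CH2:8]2)cc1`. The new bonds are N2-C8 and N6-C7, and they close a ring of five atoms. C8-C7 drops to a single bond, and so does N2-N1. The step drawn here, read from left to right, is a 1,3-dipolar cycloaddition of an azide to an alkene.

How high should the climb be? The forecaster reasoned that ethylene offers no group to exploit and that the frontier-orbital gap would stay large in both directions. It thought the para-chlorophenyl group would only slightly lower the azide's frontier orbitals. The forecaster expected the bending of the linear azide and the pyramidalization of the ethylene carbons to cost energy. It reasoned that conjugation with the aryl group would be partly lost on the way to the saddle point.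

And the overall balance? The forecaster argued that two new carbon-nitrogen single bonds should outweigh the loss of the carbon-carbon pi bond and one nitrogen-nitrogen pi bond. The step should then run clearly downhill in electronic energy.

How high is the saddle point, then? Unless something else is named, an energy here is an electronic energy at ωB97M-V/def2-TZVP on geometries from B3LYP-D3(BJ)/def2-SVP in the gas phase and a barrier is counted from the separated molecules. At the saddle point the reacting atoms form a ring of five atoms. The climb to it comes out as a barrier of 19.1 kcal/mol above the separated molecules, in electronic energy at ωB97M-V/def2-TZVP//B3LYP-D3(BJ)/def2-SVP in the gas phase. The blind forecast of 20.0 kcal/mol for the barrier in electronic energy above the separated molecules at ωB97M-V/def2-TZVP//B3LYP-D3(BJ)/def2-SVP in the gas phase turned out 0.9 kcal/mol too high, which counts as a hit.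

What becomes of that number as further terms enter? Zero-point energy comes in here, and the computed value is a barrier of 20.7 kcal/mol above the separated molecules, in electronic energy with zero-point energy at ωB97M-V/def2-TZVP//B3LYP-D3(BJ)/def2-SVP in the gas phase. Enthalpy is the next kind, with a barrier of 19.8 kcal/mol above the separated molecules, in enthalpy at ωB97M-V/def2-TZVP//B3LYP-D3(BJ)/def2-SVP in the gas phase. Free energy comes next, with a barrier of 31.1 kcal/mol above the separated molecules, in free energy (harmonic, 1 atm) at ωB97M-V/def2-TZVP//B3LYP-D3(BJ)/def2-SVP in the gas phase. The treatment of low modes is the next change, and it gives a barrier of 31.8 kcal/mol above the separated molecules, in free energy (low modes after Grimme, 1 atm) at ωB97M-V/def2-TZVP//B3LYP-D3(BJ)/def2-SVP in the gas phase.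

The standard state of a free energy is the reference concentration at which every species is counted, and for dissolved species that reference is a fixed molarity. The molar standard state gives a barrier of 29.2 kcal/mol above the separated molecules, in free energy (harmonic, 1 M) at ωB97M-V/def2-TZVP//B3LYP-D3(BJ)/def2-SVP in the gas phase. With the low modes treated as before, the calculation arrives at a barrier of 29.9 kcal/mol above the separated molecules, in free energy (low modes after Grimme, 1 M) at ωB97M-V/def2-TZVP//B3LYP-D3(BJ)/def2-SVP in the gas phase.

Where does the step lead? The path ends with a reaction energy that comes to -28.5 kcal/mol between the minima at the two ends of the path, in electronic energy at ωB97M-V/def2-TZVP//B3LYP-D3(BJ)/def2-SVP in the gas phase. The geometry functional gives a reaction energy that comes to -25.5 kcal/mol between the minima at the two ends of the path, in electronic energy at B3LYP-D3(BJ)/def2-SVP in the gas phase. The step also has a reaction energy that comes to -31.4 kcal/mol between the separate, relaxed molecules of the two sides, in electronic energy at ωB97M-V/def2-TZVP//B3LYP-D3(BJ)/def2-SVP in the gas phase. The blind forecast of -27.0 kcal/mol for the reaction energy in electronic energy between the separate, relaxed molecules of the two sides at ωB97M-V/def2-TZVP//B3LYP-D3(BJ)/def2-SVP in the gas phase turned out 4.4 kcal/mol too high.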